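`CO/[CH:2]=[CH:5]/[CH:1]=[CH:4]/C.FC(F)(F)[CH:9]=[O:6]>>CO[C@@H:2]1[CH:5]=[CH:1][C@H:4](C)[C@@H:9](C(F)(F)F)[O:6]1`

`C/[CH:4]=[CH:1]/[CH:5]=[CH:2]/C=O.FC(F)(F)[CH:9]=[O:6]>>C[C@@H:4]1[CH:1]=[CH:5][C@H:2](C=O)[O:6][C@H:9]1C(F)(F)F`

The two reactions drawn here belong to one class: read from left to right, each is a hetero-Diels-Alder reaction of a diene with a heterodienophile.

The single change between the two structures is the group on C2: the methoxy member carries a methoxy group there, the formyl member a formyl group. Every other atom of the two dienes is drawn alike. Each diene is an open chain of four carbons, C2, C5, C1 and C4, with the double bonds C5-C2 and C4-C1 joined through the single bond C1-C5, and with a methyl group on C4. The partner in both reactions is trifluoroacetaldehyde, whose C9 carries a trifluoromethyl group and a double bond to O6. In both members the new bond C4-C9 forms and the new bond C2-O6 forms; no bond breaks as drawn. C5-C2 and C4-C1 each drop to a single bond, C9-O6 drops to a single bond, and C1-C5 rises to a double bond. The varied group stands directly on an atom that gains a bond: C2, the carbon that receives O6. Each product is a ring of six atoms, O6, C2, C5, C1, C4 and C9, bearing the varied group on C2, beside the ring oxygen, the methyl group on C4 and the trifluoromethyl group on C9.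

The two barriers have the same kind of zero: the separated molecules; every barrier below is an electronic energy in the gas phase; the energies at both levels rest on the geometries optimised at B3LYP-D3(BJ)/def2-SVP; no lower barrier is named where the two lie within 1.0 kcal/mol.

At B3LYP/def2-SVP the calculation gives 13.5 kcal/mol for the methoxy member and 26.4 kcal/mol for the formyl member; between the two lies a gap of 12.9 kcal/mol, the methoxy member being the lower.

The barriers at B3LYP-D3(BJ)/def2-SVP are 5.1 kcal/mol for the methoxy member and 17.8 kcal/mol for the formyl member: the two lie 12.7 kcal/mol apart, and the methoxy member has the lower barrier.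

Set against B3LYP/def2-SVP, B3LYP-D3(BJ)/def2-SVP moves the methoxy member's barrier by -8.4 kcal/mol and the formyl member's by -8.6 kcal/mol; the formyl member's barrier less the methoxy member's makes a gap of +12.9 kcal/mol before the change and of +12.7 kcal/mol after, a move of 0.2 kcal/mol.

Over 509 counted pairs, made of 516 reactions of this class, 7.2 kcal/mol is the median size of a barrier's move and 0.3 kcal/mol that of a gap's; eight of ten gaps move by 0.8 kcal/mol or less; where the gap is called at B3LYP/def2-SVP, in 349 pairs, the order holds at B3LYP-D3(BJ)/def2-SVP in 322, turns in 2 and is too close to call in 25; this pair is among those counted.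

If a further pair of this class is in question, what the gap is at B3LYP/def2-SVP serves as the estimate at B3LYP-D3(BJ)/def2-SVP, and eight of ten stay within 0.8 kcal/mol of that; a single barrier is another matter: its median move, 7.2 kcal/mol, is at least twice the gap's, 0.3 kcal/mol; the 0.8 kcal/mol comes from the spread of the gaps' moves and says nothing of the error of either level.

This pair's gap moves by 0.2 kcal/mol, within the allowance of 0.8 kcal/mol; and the order stands: the lower barrier is the methoxy member's at B3LYP/def2-SVP and at B3LYP-D3(BJ)/def2-SVP.

How often such an estimate holds was counted on some computed cases of the class; for further cases it may hold less often.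

The members are compared by their exo transition states, and the endo ones are left out.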